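`N#CC[C:6]1=[C:1](C(F)(F)F)[CH2:4][C:5](=[O:3])[CH2:8]1`

C4-C5 and C8-C5 have to break, and C4-C1 and C6-C8 have to become double bonds, in `N#CC[C:6]1=[C:1](C(F)(F)F)[CH2:4][C:5](=[O:3])[CH2:8]1>>N#CC[C:6]([C:1](C(F)(F)F)=[CH2:4])=[CH2:8].[C-:5]#[O+:3]`.

The step drawn here, read from left to right, is a cheletropic loss of carbon monoxide from a cyclic ketone to a diene.

The reactant is a five-membered carbon ring, and walking round it gives C1, C4, C5, C8 and C6. C5 is the ketone carbon, double-bonded to O3, with a methylene carbon on each side: C4 and C8. Each of these methylene carbons is joined on its other side to one end of the ring's single carbon-carbon double bond, C1-C6. C1 carries the trifluoromethyl group. C6 carries a cyanomethyl group, a methylene carbon that bears the cyano group. The ring is therefore unsymmetrical: C4 is the neighbour of the carbon with the trifluoromethyl group, and C8 the neighbour of the carbon with the cyanomethyl group. Neither substituent is attached to a carbon whose ring bond to C5 breaks, and the bonds inside both groups stay as drawn.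

With C4-C5 and C8-C5 gone, the ring is open and C5 departs with O3 as carbon monoxide, drawn with a triple bond, a formal negative charge on C5 and a formal positive charge on O3. C5-O3 thus rises to a triple bond. C1-C6 drops to a single bond. C4-C1 rises to a double bond. C6-C8 rises to a double bond. The four carbons C4, C1, C6 and C8 now form an open chain. C4 and C8 are now methylene ends, and C1 and C6 keep their substituents.

Counted from the reactant at its lowest located minimum: electronic energies, gas phase, geometries from B3LYP-D3(BJ)/def2-SVP throughout. -3.2 kcal/mol: by so much this step's barrier moves from B3LYP-D3(BJ)/def2-SVP, 53.7 kcal/mol, to B3LYP-D3(BJ)/def2-TZVP, 50.5 kcal/mol. Its class, 378 steps computed alike, has a median of -3.5 kcal/mol for that change, with eight of ten from -4.0 kcal/mol to -2.7 kcal/mol: this step lies inside that span. A next step of this class computed alike: its barrier at B3LYP-D3(BJ)/def2-SVP plus the class's median, give or take 0.8 kcal/mol, is what to expect at B3LYP-D3(BJ)/def2-TZVP: it held in eight of ten or more of these steps. For this step too the sum came within the allowance: 50.2 kcal/mol, 0.3 kcal/mol from its barrier at B3LYP-D3(BJ)/def2-TZVP.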